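Reaction as drawn: `CCC(=O)c1ccc([C:2]#[N+:6][S-:7])cc1.Cl[C:1]#[CH:5]>>CCC(=O)c1ccc(-[c:2]2[n:6][s:7][cH:5][c:1]2Cl)cc1`. Reading the groups off it: C2 carries a benzene ring, and para to that link the ring bears a propanoyl group, a ketone ending in an ethyl chain. C2 is triple-bonded to N6, which holds a formal positive charge, and N6 is singly bonded to S7, which holds a formal negative charge. This molecule reacts through that three-atom chain of carbon, nitrogen and sulfur. The partner is chloroacetylene, two carbons joined by a triple bond: C1 bears the chlorine and C5 bears the hydrogen. The two ends of the chain meet the two alkyne carbons. C2-C1 forms, joining the aryl-bearing carbon to the chlorine-bearing one, and S7-C5 forms, joining sulfur to the hydrogen-bearing carbon. No bond breaks in the drawing; the triple bonds at C2-N6 and C1-C5 are drawn as ring bonds on the product side, and the formal charges on N6 and S7 are gone. New in the product is a neutral five-membered ring of C2, N6, S7, C5 and C1, with the aryl group on C2, chlorine on C1 and hydrogen on C5.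

We have computed 37 reactions of this reaction's class ourselves and counted them into a card (a summary in numbers, counted over reactions of one class); as drawn, each of them is a 1,3-dipolar cycloaddition of a nitrile sulfide to an alkyne; all of them pair a nitrile sulfide with a terminal alkyne; the card takes, of each reaction, the path that bonds the substituted carbon of the alkyne to the carbon end of the dipole. The level is ωB97M-V/def2-TZVP//B3LYP-D3(BJ)/def2-SVP in the gas phase, the energies are electronic, and a barrier counts from the separated molecules. On the card the middle eight tenths of the barriers run from 10.7 kcal/mol to 12.5 kcal/mol, around a median of 11.8 kcal/mol. The card checks itself: one member is left out and estimated by the median of the rest, and so each in turn; the mean miss is 0.6 kcal/mol, and for 100% of the members the estimate comes within two kcal/mol. For this reaction the estimate, the median of the other members, is 11.8 kcal/mol. Calculated, this reaction's barrier is 12.2 kcal/mol. Against the card's middle eight tenths this barrier lies inside the span. At 0.4 kcal/mol too low, the estimate's miss is smaller than the card's mean error of 0.6 kcal/mol. At the saddle point, C2-C1 measures 2.38 Å to 2.40 Å in eight of ten of the card's reactions, 2.38 Å by the card's estimate and 2.38 Å in the calculation; S7-C5 measures 2.66 Å to 2.68 Å in eight of ten of the card's reactions, 2.67 Å by the card's estimate and 2.67 Å in the calculation.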